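Student: The same saddle point seems to carry several barriers, so what does "the barrier" of this step actually mean?

Tutor: Start with the drawing, `C[C:5]#[N+:9][CH2-:2].CS[C:7](C)=[CH2:1]>>CS[C@:7]1(C)[C:5](C)=[N:9][CH2:2][CH2:1]1`. In `[CH2-:2][N+:9]#[C:5]C`, C5 carries a methyl group and is triply bonded to the positively charged N9, and N9 carries C2, a methylene carbon with a formal negative charge. In `[CH2:1]=[C:7](C)SC`, C7 carries a methyl group and a methylthio group, and its double bond runs to C1, a terminal methylene carbon. Two new bonds must form, C5-C7 and C2-C1, while C7-C1 drops to a single bond and C5-N9 drops to a double bond. The product `CS[C@@]1(C)CCN=C1C` holds a five-membered ring. As drawn, from left to right, this step is a 1,3-dipolar cycloaddition of a nitrile ylide to an alkene.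

Two questions are open. How high is the saddle point above the two separated molecules? And how far does that number move when the kind of energy changes, or when the level of theory changes?

An answer needs a convention. What follows is electronic energy at ωB97M-V/def2-TZVP on geometries from B3LYP-D3(BJ)/def2-SVP in the gas phase wherever nothing else is named, with each barrier counted from the separated molecules. The saddle point of this step then carries a barrier in electronic energy above the separated molecules at ωB97M-V/def2-TZVP//B3LYP-D3(BJ)/def2-SVP in the gas phase that comes to 5.7 kcal/mol.

Now walk through the kinds of energy, starting from that bare electronic value. What do the zero-point vibrations bring? The step shows a barrier in electronic energy with zero-point energy above the separated molecules at ωB97M-V/def2-TZVP//B3LYP-D3(BJ)/def2-SVP in the gas phase that comes to 6.5 kcal/mol. And once enthalpy is the measure? Here the saddle point has a barrier in enthalpy above the separated molecules at ωB97M-V/def2-TZVP//B3LYP-D3(BJ)/def2-SVP in the gas phase that comes to 6.2 kcal/mol. The next kind of energy is free energy, where the step carries a barrier in free energy (harmonic, 1 atm) above the separated molecules at ωB97M-V/def2-TZVP//B3LYP-D3(BJ)/def2-SVP in the gas phase that comes to 18.6 kcal/mol. Changing the treatment of the low modes gives a barrier in free energy (low modes after Grimme, 1 atm) above the separated molecules at ωB97M-V/def2-TZVP//B3LYP-D3(BJ)/def2-SVP in the gas phase that comes to 19.1 kcal/mol.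

One choice remains, the standard state. The standard state for a dissolved species is a fixed reference concentration, and every free energy is then quoted for molecules at that concentration. The harmonic treatment now gives a barrier in free energy (harmonic, 1 M) above the separated molecules at ωB97M-V/def2-TZVP//B3LYP-D3(BJ)/def2-SVP in the gas phase that comes to 16.7 kcal/mol. The low-mode treatment gives a barrier in free energy (low modes after Grimme, 1 M) above the separated molecules at ωB97M-V/def2-TZVP//B3LYP-D3(BJ)/def2-SVP in the gas phase that comes to 17.2 kcal/mol. The level of the geometries shows the same passage as a shift. Going from electronic energy to free energy (harmonic, 1 M) at B3LYP-D3(BJ)/def2-SVP in the gas phase raises the barrier, counted from the separated molecules, by 11.0 kcal/mol.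

Next, hold the geometries fixed and change only the method. With the saddle point and the minima on both sides kept as optimised at B3LYP-D3(BJ)/def2-SVP, the barrier in electronic energy above the separated molecules in the gas phase comes to 2.5 kcal/mol at B3LYP-D3(BJ)/def2-SVP, 3.2 kcal/mol at M06-2X/6-31G(d), 6.2 kcal/mol at M06-2X/def2-TZVP, 3.4 kcal/mol at PBE0-D3(BJ)/def2-TZVP and 5.7 kcal/mol at ωB97M-V/def2-TZVP. Three of the other levels can also be set against the level of the geometries. For the first, going from B3LYP-D3(BJ)/def2-SVP to M06-2X/6-31G(d)//B3LYP-D3(BJ)/def2-SVP, in electronic energy in the gas phase, moves the barrier, counted from the separated molecules, by 0.7 kcal/mol, which counts as about the same. For the second, going from B3LYP-D3(BJ)/def2-SVP to M06-2X/def2-TZVP//B3LYP-D3(BJ)/def2-SVP, in electronic energy in the gas phase, raises the barrier, counted from the separated molecules, by 3.7 kcal/mol. For the third, going from B3LYP-D3(BJ)/def2-SVP to PBE0-D3(BJ)/def2-TZVP//B3LYP-D3(BJ)/def2-SVP, in electronic energy in the gas phase, moves the barrier, counted from the separated molecules, by 0.9 kcal/mol, which counts as about the same.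

Where does the step lead? The step shows a reaction energy in electronic energy between the minima at the two ends of the path at B3LYP-D3(BJ)/def2-SVP in the gas phase that comes to -62.8 kcal/mol. The step ends on a reaction energy in electronic energy between the minima at the two ends of the path at ωB97M-V/def2-TZVP//B3LYP-D3(BJ)/def2-SVP in the gas phase that comes to -71.3 kcal/mol.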